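The reactant `C=[C:9](/[N:1]=[N:6]/N)[CH:5](C)[NH2:4]` carries, on the central carbon C9, three things: a terminal methylene group joined by a double bond, the nitrogen N1 of a chain of three nitrogens, and the carbon C5. C5 in turn bears a methyl group and the amino nitrogen N4, on which H4 sits. N1 is doubly bonded to N6, and N6 carries the end amino group of the chain.

Which bonds must change to reach `[H]/[N:4]=[CH:5]\C` and `C=[C:9]=[N:1][NH:6]N`? N4-H4 breaks and N6-H4 forms, so the hydrogen passes from one nitrogen to the other. C5-C9 breaks, which splits the molecule in two. C5-N4 rises to a double bond, C9-N1 rises to a double bond, and N1-N6 drops to a single bond. The atoms H4, N4, C5, C9, N1 and N6 make up a ring of six at the transition state.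

What would one expect from the structures alone? The forecaster pictured a single cyclic event with one transition state, so the path should run in one stage. It reasoned that a hydrogen on nitrogen would be easily given up and that N6 should accept it readily. The forecaster argued that the carbon-carbon bond would need the growing imine at C5 to pay for its rupture, so it expected N4-H4 to change before C5-C9. The forecaster thought that the cumulated fragment would be costly to make, so the transition state should be late. For the height of the barrier the forecaster assumed that this pairing of nitrogens should place it below the all-carbon cases.

Two conventions come in here. On the energies, what follows is electronic energy at B3LYP-D3(BJ)/def2-SVP in the gas phase wherever nothing else is named, with each barrier counted from the minimum at the reactant end of the path. On the bonds, the bond orders are of Wiberg's kind, in the IAO basis.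

Where do the hydrogen and the carbon skeleton stand near the start of the stretch? The calculation gives that at 3% of the stretch of the path in which the bonds change the electronic energy at B3LYP-D3(BJ)/def2-SVP in the gas phase is 13.8 kcal/mol above the minimum at the reactant end of the path, with N6-H4 at 1.91 Å (bond order 0.06), N4-H4 at 1.02 Å (0.87), C5-C9 at 1.63 Å (0.91).

The next thing to look at is the top of the climb. The calculation gives a barrier of 55.0 kcal/mol in electronic energy above the minimum at the reactant end of the path at B3LYP-D3(BJ)/def2-SVP in the gas phase. On the same geometries it gives a barrier of 63.3 kcal/mol in electronic energy above the minimum at the reactant end of the path at ωB97M-V/def2-TZVP//B3LYP-D3(BJ)/def2-SVP in the gas phase. On the height: the blind forecast of 33.0 kcal/mol for the barrier in electronic energy above the minimum at the reactant end of the path at B3LYP-D3(BJ)/def2-SVP in the gas phase came out 22.0 kcal/mol too low.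

Where on the stretch does that top lie? In the calculation the transition state comes at 57% of the stretch of the path in which the bonds change. On the position: the blind forecast that the transition state would be late holds: judged by how far the bond changes have come, the transition state is late.

What do the two bonds to H4 do relative to each other? The calculation finds that along the path N4-H4 and N6-H4 change together. On the sequence of hydrogen shift and skeletal cleavage: the blind forecast that N4-H4 would change before C5-C9 along the path has the numbers leaning against it: those beyond the top, given next, put C5-C9 ahead, though not by enough on every measure for a firm call.

What remains of the ring beyond the top, on the way to the two fragments? The calculation gives that at 76% of the stretch of the path in which the bonds change the electronic energy at B3LYP-D3(BJ)/def2-SVP in the gas phase is 50.1 kcal/mol above the minimum at the reactant end of the path, with N6-H4 at 1.07 Å (bond order 0.72), N4-H4 at 1.61 Å (0.18), C5-C9 at 2.44 Å (0.11).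

How many stages does the whole path have? On the shape: the blind forecast that the path would run in one stage holds: along the path the bonds change in one stage.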